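`[Rh+2:3]<-1<-2<-3<-4(<-[n:2]5c(-c6occ[cH:5]6)cc(cc5-c5ccccn5)-c5ccoc5)([O:1]C(C)=[O:4])<-[c]5(C)[c-]4(C)[c]3(C)[c]2(C)[c]51C`

Our organic partner is a pyridine held on Rh3 through its ring nitrogen N2. It carries a furan ring on the carbon beside N2, another pyridine ring on the carbon at the opposite side of N2, and a further furan ring on the carbon straight across from N2. We put the whole step on the board: `[Rh+2:3]<-1<-2<-3<-4(<-[n:2]5c(-c6occ[cH:5]6)cc(cc5-c5ccccn5)-c5ccoc5)([O:1]C(C)=[O:4])<-[c]5(C)[c-]4(C)[c]3(C)[c]2(C)[c]51C>>[Rh+2:3]<-1<-2<-3<-4<-5(<-[c]6(C)[c]4([c]3([c-]1([c]26C)C)C)C)([c:5]1c(-c2cc(-c3cocc3)cc(-c3ncccc3)[n:2]25)occ1)<-[O:1]=C([OH:4])C`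

What happens here is a carbon-hydrogen cleavage at rhodium in which a bound carboxylate takes the hydrogen. At the start Rh3 bears pentamethylcyclopentadienyl and acetate. The methyl groups ring the carbocycle, one on each carbon, and O1 is the acetate oxygen on the metal, with O4 as its partner on the same carbon. Both energies and geometries stem from OrbMol v2, which is a neural network potential. By the drawing, Rh3-C5 and H5-O4 form, and C5-H5 breaks. We label the atoms that matter: C5 is the furan carbon next to the furan carbon joined to the pyridine, and H5 is the hydrogen it carries. In the end drawing a new ring runs through Rh3, N2, the pyridine carbon, the furan carbon and C5, and the acetate has become acetic acid, still on Rh3 through O1. The outer furan and the outer pyridine sit away from all of this. At the start C5 is within reach of Rh3, a contact that is not drawn.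

The drawing leaves us with questions. How far does C5 travel to reach Rh3? How far along is the hydrogen at the top of the climb, and does it cross in a straight path from C5 to O4? Do N2 and O1 keep their places on Rh3 along the way? What angles does the metal hold around C5? How much does the step cost, and where does it land?

In the first minimum Rh3-C5 is 2.58 Å, at the transition state 2.23 Å, in the second minimum 2.03 Å. C5-H5 is 1.08 Å in the first minimum and 1.32 Å at the saddle. H5-O4 is 1.30 Å at the saddle point and 0.98 Å in the second minimum. The angle C5-H5-O4 measures 173° at the saddle. Now we turn to the atoms already on the metal. Rh3-N2 passes from 2.15 Å through 2.21 Å at the transition state to 2.19 Å, and Rh3-O1 runs from 2.04 Å through 2.09 Å at the saddle to 2.16 Å. The angle N2-Rh3-C5 moves from 77° at the transition state to 78° in the second minimum. At the transition state the angle O1-Rh3-C5 comes to 95°.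

We come to the energies. OrbMol v2 imitates ωB97M-V/def2-TZVPD, and a small network taught at that level on similar steps corrected its electronic energies. The complex holds a single positive charge, and the counterion was left out. The start is the form with one arm of the carboxylate free, and the cost of reaching it from the chelate is not counted. The measure is gas-phase electronic energy, from the starting form. The step crosses an 8.7 kcal/mol barrier. A single starting conformer underlies the barrier. The end lies 7.6 kcal/mol below the start. We also write down a return barrier of 16.3 kcal/mol. One caveat goes in the corner of the board: the electronic energies hold no zero-point energy, while a hydrogen moves in this step.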